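The question: how do the two molecules at the reactant end of this path join into one ring, and what does the calculation give for the height of the climb and the sequence of the bond changes?

The reaction as drawn is `FC(F)(F)[C:4]#[N+:2][O-:7].CN(Cc1ccccc1)[C:5]#[N:1]>>CN(Cc1ccccc1)[c:5]1[o:7][n:2][c:4](C(F)(F)F)[n:1]1`. As drawn, from left to right, this step is a 1,3-dipolar cycloaddition of a nitrile oxide to a cyano group.

At the reactant end stand the two partners, `FC(F)(F)[C:4]#[N+:2][O-:7]` and `CN(Cc1ccccc1)[C:5]#[N:1]`. In the nitrile oxide, C4 carries the trifluoromethyl group and is joined by a triple bond to N2; N2 bears the formal positive charge and is joined to O7, which bears the formal negative charge. In the cyano compound, C5 is joined by a triple bond to N1 and by a single bond to an amine nitrogen, and that nitrogen carries a methyl group and a benzyl group.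

The product holds a five-membered ring. Its ring atoms, in order, are C5, O7, N2, C4 and N1. Two bonds form to close it: C4-N1 joins the nitrile oxide carbon to the cyano nitrogen, and O7-C5 joins the oxide oxygen to the cyano carbon. C4 keeps the trifluoromethyl group and C5 keeps the amine nitrogen. C4-N2 and N1-C5, triple bonds at the reactant end, are ring bonds in the product.

The pairs to watch are C4 with N1 and O7 with C5. Unless something else is named, an energy here is an electronic energy at B3LYP-D3(BJ)/def2-SVP in the gas phase and a barrier is counted from the complex of the two partners. By bond order is meant the Wiberg bond order in the IAO basis, by charge the IAO charge.

How far apart do the two pairs stand at the opening of the stretch in which the bonds change? At 1% of the stretch of the path in which the bonds change, the electronic energy at B3LYP-D3(BJ)/def2-SVP in the gas phase is 8.9 kcal/mol above the complex of the two partners, with C4-N1 at 2.23 Å (bond order 0.10), O7-C5 at 3.06 Å (0.03).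

Where does the transition state lie? 19% of the stretch of the path in which the bonds change lies before the transition state.

How high does it stand? The climb comes out as a barrier of 13.9 kcal/mol in electronic energy above the complex of the two partners at B3LYP-D3(BJ)/def2-SVP in the gas phase. Beside it stands a barrier of 17.2 kcal/mol in electronic energy above the complex of the two partners at ωB97M-V/def2-TZVP//B3LYP-D3(BJ)/def2-SVP in the gas phase.

How far have the forming bonds C4-N1 and O7-C5 come there? At the transition state the two forming bonds stand, on average, at 19% of their change in bond order; under 40% counts as early and over 60% as late, so it is early; the per cent of the stretch measures something else, the place on the way.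

Which of these two bonds has come further? At the transition state, O7-C5 is less advanced than C4-N1.

And along the whole stretch, do C4-N1 and O7-C5 change together or one after the other? Along the path C4-N1 changes before O7-C5. C4-N1 has made half of its change by 28% of the stretch of the path in which the bonds change, and O7-C5 has made half of its change by 72% of that stretch. The path has a single stage.

Now look again at C4-N1 and O7-C5. At 25% of the stretch of the path in which the bonds change, the electronic energy at B3LYP-D3(BJ)/def2-SVP in the gas phase is 12.6 kcal/mol above the complex of the two partners, with C4-N1 at 1.76 Å (bond order 0.55), O7-C5 at 2.80 Å (0.14). The point at 25% of that stretch is not the path's end: its energy stands 73.1 kcal/mol above the minimum at the product end of the path. The calculation gives a reaction energy that comes to -60.5 kcal/mol in electronic energy between the minima at the two ends of the path at B3LYP-D3(BJ)/def2-SVP in the gas phase.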